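`C[c:9]1[n:7][n:6][n:1](-c2cccc(C3OCCO3)c2)[n:2]1`

As drawn, the ring that reacts has two substituents: a methyl group on C9 and an aryl group on N1. The step as drawn is `C[c:9]1[n:7][n:6][n:1](-c2cccc(C3OCCO3)c2)[n:2]1>>C[C:9]#[N+:2][N-:1]c1cccc(C2OCCO2)c1.[N:7]#[N:6]`. As drawn, from left to right, this step is a loss of dinitrogen from a 2-substituted tetrazole to a nitrile imine.

The reactant is a tetrazole, a five-membered ring of four nitrogens and one carbon. In this ring C9 stands between N7 and N2, and N1 stands between N2 and N6, while N6 and N7 are neighbours. N2, N6 and N7 carry no substituent, and C9 and N1 are the only ring atoms with a group attached. The aryl group is a benzene ring joined to N1 through one of its carbons. Meta to that carbon, the benzene ring carries a dioxolane ring, attached through the carbon that lies between the two oxygens of the dioxolane.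

On the product side stand two molecules. C9-N7 breaks, and N1-N6 breaks. These two lost bonds both end at the neighbouring pair N6 and N7, which leaves as dinitrogen, with N6-N7 drawn as a triple bond. The other product is an open chain of three atoms with C9 and N1 at its ends and N2 in the middle. C9-N2 is drawn as a triple bond in this chain. N2 bears a formal positive charge and N1 a formal negative charge, whereas the reactant and dinitrogen are drawn with no formal charges. Neither product holds a bond between two atoms that were not already neighbours in the ring.

Both levels are run on one set of geometries, from B3LYP-D3(BJ)/def2-SVP; electronic energies in the gas phase are used throughout; reaction energies are differences between the separate, relaxed molecules of the two sides. The reaction energy of this step is 21.4 kcal/mol at B3LYP-D3(BJ)/def2-SVP, 14.8 kcal/mol at B3LYP-D3(BJ)/def2-TZVP: a shift of -6.6 kcal/mol. Within the class, over 274 counted steps, the shift has a median of -7.1 kcal/mol, eight of ten from -7.6 kcal/mol to -6.4 kcal/mol; this step is among those counted and lies inside that span. As to a further step of the class, the estimate of the reaction energy at B3LYP-D3(BJ)/def2-TZVP is the value at B3LYP-D3(BJ)/def2-SVP less 7.1 kcal/mol, usually to within 0.7 kcal/mol, as far as that span reaches from the median; such a margin covers the move from one level to the other and says nothing of the error left at the second. On this step: 21.4 kcal/mol less 7.1 kcal/mol gives 14.3 kcal/mol; the value computed at B3LYP-D3(BJ)/def2-TZVP is 14.8 kcal/mol, a gap of 0.5 kcal/mol, inside the margin.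

How often such an estimate holds was counted on some computed cases of the class; for further cases it may hold less often.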